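`[C-:7]#[O+:6].N[N:9](O)[CH:3]=O`

The bonds C7-C3 and N9-C7 have to form and N9-C3 has to break in the reaction `[C-:7]#[O+:6].N[N:9](O)[CH:3]=O>>N[N:9](O)[C:7](=[O:6])[CH:3]=O`. A carbon-carbon bond forms, a carbon-nitrogen bond forms, a carbon-nitrogen bond breaks and a carbon-oxygen triple bond becomes a double bond: this step and the other members of its class, steps that start from two molecules, taken from a public data set and computed anew, share this pattern of bonds. In the steps of one class the same bonds change and the same ones share an atom; the members have at most 10 non-hydrogen atoms. One reactant, `[C-:7]#[O+:6]`, is carbon monoxide: C7 carries the formal negative charge, O6 carries the formal positive charge, and a triple bond joins the two atoms. The other reactant, `N[N:9](O)[CH:3]=O`, is a formamide with a substituted nitrogen: N9 bears an amino group and a hydroxyl group, and its third bond goes to C3, the carbon of the formyl group, which carries one hydrogen and a double bond to an unlabelled oxygen. C7 enters between N9 and C3. At the saddle point, C3, C7 and N9 form a three-membered ring, and O6 lies outside it. The product, `N[N:9](O)[C:7](=[O:6])[CH:3]=O`, holds a new carbonyl group at C7: this carbon now bears N9, C3 and a double bond to O6, and the formal charges of carbon monoxide are gone. C3 now bears C7 in the place of N9, which puts the two carbonyl carbons directly side by side.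

The geometries come from B3LYP-D3(BJ)/def2-SVP; the barriers, electronic energies in the gas phase, count from the separated molecules. Between M06-2X/def2-TZVP and ωB97M-V/def2-TZVP this step's barrier moves by -0.1 kcal/mol: from 55.9 kcal/mol to 55.8 kcal/mol. Over 68 steps of the class, computed alike, that change has a median of +0.5 kcal/mol; its middle eight tenths run from -0.4 kcal/mol to +1.3 kcal/mol: this step lies inside that span. In the median the class hardly moves, by +0.5 kcal/mol: what matters is the allowance; the barrier at ωB97M-V/def2-TZVP of a next step computed alike is estimated by its barrier at M06-2X/def2-TZVP with the class's median added, give or take 0.9 kcal/mol: in the class itself that held for eight of ten or more of the steps. This step's own two misses: 0.1 kcal/mol with nothing added, 0.6 kcal/mol with the median added (56.4 kcal/mol against 55.8 kcal/mol); the second is within the allowance; for this one step adding the median widens the miss. This step is one of the 68 steps counted.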